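The bonds to be made and given up in `Br[C:2]#[N+:9][O-:1].CO[C:4]1=[CH:3]CCC1=O>>CO[C@:4]12C(=O)CC[C@H:3]1[C:2](Br)=[N:9][O:1]2` are C2-C3 and O1-C4 on the one side, C2-N9 and C3-C4 on the other.

The step drawn here, read from left to right, is a 1,3-dipolar cycloaddition of a nitrile oxide to an alkene.

One partner is bromonitrile oxide, a chain of C2, N9 and O1. C2 bears the bromine and is triple-bonded to N9. N9 carries the formal positive charge, O1 carries the formal negative charge, and O1 is bonded to N9 alone. The other partner is a cyclopentenone: a five-membered carbon ring that holds a ketone, with C3 and C4 joined by the ring's double bond. C4 stands next to the ketone carbon and bears a methoxy group. C3 bears one hydrogen and is joined to a ring methylene, and a second methylene links that one to the ketone carbon.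

The labels pair the atoms in one orientation: C2 bonds to C3, the hydrogen-bearing end of the double bond, and O1 bonds to C4, the end with the methoxy group. Two bonds form, and every atom of both molecules stays in the product. C2-N9 drops to a double bond, and C3-C4 drops to a single bond.

What is new in the product is a five-membered ring of C2, N9, O1, C4 and C3, fused to the carbon ring at C3 and C4. Both formal charges are gone. C2 now bears the bromine and a double bond to N9. C3 and C4 are now stereocentres, C3 with its hydrogen and C4 with its methoxy group and O1.

Gas phase, electronic energies, barriers from the complex of the two partners; the geometries come from B3LYP-D3(BJ)/def2-SVP. From the separated molecules this step's barrier at B3LYP-D3(BJ)/def2-SVP reads 1.4 kcal/mol; they first bind to a complex 5.9 kcal/mol below them, and from that complex the barriers here are counted. Keep basis-set superposition in mind: with a double-zeta basis, partners that sit close use each other's basis functions, so the complex and the saddle point both come out a few kcal/mol too low relative to the separated molecules. 7.3 kcal/mol at B3LYP-D3(BJ)/def2-SVP, 11.5 kcal/mol at ωB97M-V/def2-TZVP: this step's barrier moves by +4.2 kcal/mol between the two. Over 1,474 steps of the class, computed alike, that change has a median of +2.7 kcal/mol; its middle eight tenths run from +1.7 kcal/mol to +3.5 kcal/mol: this step lies over the upper end of that span. The barrier at B3LYP-D3(BJ)/def2-SVP with the class's median added came within 1.0 kcal/mol of the barrier at ωB97M-V/def2-TZVP in eight of ten or more of these steps: allow for as much on a next step of the class. For this step the sum did not come within the allowance: 10.0 kcal/mol, 1.5 kcal/mol from its barrier at ωB97M-V/def2-TZVP; taken as it is, the barrier at B3LYP-D3(BJ)/def2-SVP misses that at ωB97M-V/def2-TZVP by 4.2 kcal/mol; this step is itself among the 1,474 steps counted.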